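In `CC(C)/[CH:3]=[S+:5]/[O-:6].CC/[CH:4]=[CH:1]/C>>CC[C@@H:4]1[O:6][S:5][C@@H:3](C(C)C)[C@H:1]1C`, the bonds C3-C1 and O6-C4 have to be made. C3-S5 drops to a single bond and C1-C4 drops to a single bond, while the drawing shows no bond broken outright. C3 carries the isopropyl group, C1 the methyl group and C4 the ethyl group. The two new bonds close a ring of five atoms: C3, S5, O6, C4 and C1. As drawn, from left to right, this step is a 1,3-dipolar cycloaddition of a sulfine (a thiocarbonyl oxide) to an alkene. At the transition state the reacting atoms form a ring of five atoms, and its shape is endo, with methyl as the reference group. How high is the barrier of this one saddle point? What becomes of that number when the kind of energy changes, and what becomes of it when the count starts from another point?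

What follows is electronic energy at ωB97M-V/def2-TZVP on geometries from B3LYP-D3(BJ)/def2-SVP in the gas phase wherever nothing else is named, with each barrier counted from the separated molecules. The step then has a 19.6 kcal/mol barrier in electronic energy above the separated molecules at ωB97M-V/def2-TZVP//B3LYP-D3(BJ)/def2-SVP in the gas phase. Which number belongs to the next kind of energy? With the zero-point vibrations taken in, the step has a 21.1 kcal/mol barrier in electronic energy with zero-point energy above the separated molecules at ωB97M-V/def2-TZVP//B3LYP-D3(BJ)/def2-SVP in the gas phase. The enthalpy of activation is the heat content of the transition state minus that of the reactants at constant pressure. For this step the calculation places a 20.4 kcal/mol barrier in enthalpy above the separated molecules at ωB97M-V/def2-TZVP//B3LYP-D3(BJ)/def2-SVP in the gas phase. Free energy comes next, first with every mode treated as harmonic, where the step has a 34.2 kcal/mol barrier in free energy (harmonic, 1 atm) above the separated molecules at ωB97M-V/def2-TZVP//B3LYP-D3(BJ)/def2-SVP in the gas phase. A change of standard state alone gives a 32.3 kcal/mol barrier in free energy (harmonic, 1 M) above the separated molecules at ωB97M-V/def2-TZVP//B3LYP-D3(BJ)/def2-SVP in the gas phase. The treatment of the low modes is the next thing to vary, and it brings a 35.0 kcal/mol barrier in free energy (low modes after Grimme, 1 atm) above the separated molecules at ωB97M-V/def2-TZVP//B3LYP-D3(BJ)/def2-SVP in the gas phase. With both the low modes and the standard state changed, the step has a 33.1 kcal/mol barrier in free energy (low modes after Grimme, 1 M) above the separated molecules at ωB97M-V/def2-TZVP//B3LYP-D3(BJ)/def2-SVP in the gas phase.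

From where is the barrier counted? Every figure so far starts from the separated molecules. The two partners also meet in a complex at the reactant end of the path, and the same saddle point then has a 23.1 kcal/mol barrier in electronic energy above the complex of the two partners at ωB97M-V/def2-TZVP//B3LYP-D3(BJ)/def2-SVP in the gas phase. The free energy with both changes made above comes to a 25.8 kcal/mol barrier in free energy (low modes after Grimme, 1 M) above the complex of the two partners at ωB97M-V/def2-TZVP//B3LYP-D3(BJ)/def2-SVP in the gas phase. How far apart do the two zeros lie on the geometry level? Counted from the complex of the two partners the barrier in electronic energy at B3LYP-D3(BJ)/def2-SVP in the gas phase is 6.5 kcal/mol higher than counted from the separated molecules. Keep basis-set superposition in mind: with a double-zeta basis, partners that sit close use each other's basis functions, so the complex and the saddle point both come out a few kcal/mol too low relative to the separated molecules.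

Where does the step lead? The path has a reaction energy of -29.3 kcal/mol in electronic energy between the minima at the two ends of the path at ωB97M-V/def2-TZVP//B3LYP-D3(BJ)/def2-SVP in the gas phase. The calculation also finds a reaction energy of -34.4 kcal/mol in electronic energy between the minima at the two ends of the path at B3LYP-D3(BJ)/def2-SVP in the gas phase.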